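`N#Cc1ccc([N:2]=[N+:1]=[N-:6])cc1.N#C/[CH:9]=[CH:4]/C#N`

N2-C9 and N6-C4 have to be made in `N#Cc1ccc([N:2]=[N+:1]=[N-:6])cc1.N#C/[CH:9]=[CH:4]/C#N>>N#Cc1ccc([N:2]2[N:1]=[N:6][C@@H:4](C#N)[C@@H:9]2C#N)cc1`. No bond is drawn as breaking. C9-C4 drops to a single bond, and N2-N1 drops to a single bond. The product carries a five-membered ring as drawn, made of N2, N1, N6, C4 and C9. C4 and C9 each carry a cyano group, and N2 keeps its benzene ring with the cyano group on it. As drawn, from left to right, this step is a 1,3-dipolar cycloaddition of an azide to an alkene.

Now I need the saddle point. There the reacting atoms form a ring of five atoms. That saddle point and the minima on both sides were optimised at B3LYP-D3(BJ)/def2-SVP, in gas phase. Every other level I use is a single point on those same structures. How high is the saddle point above the two molecules? What does each other level do to that number? How far does the reaction energy differ from level to level? Unless the sentence names something else, read every energy as electronic energy at B3LYP-D3(BJ)/def2-SVP in the gas phase and every barrier as measured from the separated molecules.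

I take the shifts now, going by the names of the levels: one functional after another, and one basis set after another inside each. My list opens with this single point: set against B3LYP-D3(BJ)/def2-SVP, B3LYP/6-31G(d)//B3LYP-D3(BJ)/def2-SVP raises the barrier, counted from the separated molecules, by 6.0 kcal/mol; both barriers are in electronic energy in the gas phase. I keep that functional's name and change the basis set: set against B3LYP-D3(BJ)/def2-SVP, B3LYP/def2-SVP//B3LYP-D3(BJ)/def2-SVP raises the barrier, counted from the separated molecules, by 7.4 kcal/mol; both barriers are in electronic energy in the gas phase. Then I turn to another functional: set against B3LYP-D3(BJ)/def2-SVP, M06-2X/6-31G(d)//B3LYP-D3(BJ)/def2-SVP raises the barrier, counted from the separated molecules, by 2.4 kcal/mol; both barriers are in electronic energy in the gas phase. Its second basis set comes next: set against B3LYP-D3(BJ)/def2-SVP, M06-2X/def2-TZVP//B3LYP-D3(BJ)/def2-SVP raises the barrier, counted from the separated molecules, by 7.3 kcal/mol; both barriers are in electronic energy in the gas phase. One level remains: set against B3LYP-D3(BJ)/def2-SVP, ωB97X-D/6-311+G(d,p)//B3LYP-D3(BJ)/def2-SVP raises the barrier, counted from the separated molecules, by 4.4 kcal/mol; both barriers are in electronic energy in the gas phase.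

Those are differences. I want the barriers themselves now, in the same order of levels. One set of structures, the saddle point and the minima on both sides as optimised at B3LYP-D3(BJ)/def2-SVP, gives a barrier in electronic energy above the separated molecules in the gas phase of 15.2 kcal/mol at B3LYP-D3(BJ)/def2-SVP, 21.2 kcal/mol at B3LYP/6-31G(d), 22.6 kcal/mol at B3LYP/def2-SVP, 17.6 kcal/mol at M06-2X/6-31G(d), 22.5 kcal/mol at M06-2X/def2-TZVP and 19.6 kcal/mol at ωB97X-D/6-311+G(d,p).

Now the other end of the path, from the two reactants to the ring product. I keep the same order, with the geometry's own level at the head. There I have a reaction energy that comes to -15.2 kcal/mol between the separate, relaxed molecules of the two sides, in electronic energy at B3LYP-D3(BJ)/def2-SVP in the gas phase. Then comes a reaction energy that comes to -8.9 kcal/mol between the separate, relaxed molecules of the two sides, in electronic energy at B3LYP/6-31G(d)//B3LYP-D3(BJ)/def2-SVP in the gas phase. With the other basis set I get a reaction energy that comes to -7.8 kcal/mol between the separate, relaxed molecules of the two sides, in electronic energy at B3LYP/def2-SVP//B3LYP-D3(BJ)/def2-SVP in the gas phase. The next functional opens with a reaction energy that comes to -22.4 kcal/mol between the separate, relaxed molecules of the two sides, in electronic energy at M06-2X/6-31G(d)//B3LYP-D3(BJ)/def2-SVP in the gas phase. Its second basis set brings a reaction energy that comes to -16.1 kcal/mol between the separate, relaxed molecules of the two sides, in electronic energy at M06-2X/def2-TZVP//B3LYP-D3(BJ)/def2-SVP in the gas phase. My list closes with a reaction energy that comes to -19.6 kcal/mol between the separate, relaxed molecules of the two sides, in electronic energy at ωB97X-D/6-311+G(d,p)//B3LYP-D3(BJ)/def2-SVP in the gas phase.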